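`C[Si](C)(C)C[C@H:4]1O[CH2:3][CH:2]=[CH:5]1`

Note to self: read the drawing before anything else. The ring has five atoms: C4, the ring oxygen, C3, C2 and C5. C4 and C3 are the two saturated ring carbons, and both are bonded directly to the ring oxygen. C4 carries H4 and a trimethylsilylmethyl group, so silicon stands one methylene away from the ring. C3 carries H3 and a second hydrogen, and it has no other substituent. C2 and C5 share the one double bond drawn in the ring, and each bears a single hydrogen. C5 is the neighbour of C4, and C2 is the neighbour of C3. The two carbons that lose hydrogen are therefore separated by the oxygen on one side and by C2 and C5 on the other.

The step as drawn: `C[Si](C)(C)C[C@H:4]1O[CH2:3][CH:2]=[CH:5]1>>C[Si](C)(C)C[c:4]1o[cH:3][cH:2][cH:5]1.[H][H]`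

The step drawn here, read from left to right, is a loss of dihydrogen from a five-membered ring (a 1,4-elimination across the ring).

Now what has to change, read from the two sides of the arrow. H4 leaves C4 and H3 leaves C3, so H4-C4 breaks, C3-H3 breaks and H4-H3 forms: two bonds break and one forms. Inside the ring, C4-C5 rises to a double bond, C2-C3 rises to a double bond, and C5-C2 drops to a single bond. The product ring still has five atoms and the same oxygen, and the trimethylsilylmethyl group stands on C4 on both sides of the arrow.

What should this look like from the structures alone? The forecaster reasoned that both carbon-hydrogen bonds would have to stretch before the new H4-H3 could pay for that. It guessed a value for the barrier from that picture. The forecaster reasoned that the carbon-hydrogen cleavages should lead and that H4-H3 would form only once both were largely broken. It concluded that C3-H3 would change before H4-H3. The forecaster expected a central transition state, since the energy release should come only once the hydrogens had departed. The forecaster pictured a single stage, with one saddle point and no intermediate.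

Now the path itself, from the reactant end onward. What follows is electronic energy at B3LYP-D3(BJ)/def2-SVP in the gas phase wherever nothing else is named, with each barrier counted from the minimum at the reactant end of the path. Bond orders are Wiberg bond orders in the IAO basis.

Three bonds to watch at every stop: the H4-H3 contact, then H4-C4 and C3-H3 on the two ring carbons. First stop, close to the start of the stretch in which the bonds change: where do H4 and H3 stand?

5% into the stretch of the path in which the bonds change, the electronic energy at B3LYP-D3(BJ)/def2-SVP in the gas phase stands at 23.7 kcal/mol above the minimum at the reactant end of the path; H4-H3 is 1.60 Å long (bond order 0.05), H4-C4 is 1.20 Å long (0.83), C3-H3 is 1.18 Å long (0.86).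

Next question: where on the path is the top, and what do the same three bonds look like there? The transition state lies at 37% of the stretch of the path in which the bonds change. 37% into the stretch of the path in which the bonds change, the electronic energy at B3LYP-D3(BJ)/def2-SVP in the gas phase stands at 47.9 kcal/mol above the minimum at the reactant end of the path; H4-H3 is 1.06 Å long (bond order 0.42), H4-C4 is 1.52 Å long (0.44), C3-H3 is 1.48 Å long (0.47).

Now the height of that top. The path's own barrier comes out as a 47.9 kcal/mol barrier in electronic energy above the minimum at the reactant end of the path at B3LYP-D3(BJ)/def2-SVP in the gas phase. Right beside it stands a 50.8 kcal/mol barrier in electronic energy above the minimum at the reactant end of the path at ωB97M-V/def2-TZVP//B3LYP-D3(BJ)/def2-SVP in the gas phase. On the height of the climb, the blind forecast of 65.0 kcal/mol for the barrier in electronic energy above the minimum at the reactant end of the path at B3LYP-D3(BJ)/def2-SVP in the gas phase came out 17.1 kcal/mol too high. The blind forecast that the transition state would be central holds: judged by how far the bond changes have come, the transition state is central.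

Do the bonds change together or one after the other? H4-C4 reaches half of its change at 36% of the stretch of the path in which the bonds change, C3-H3 reaches half of its change at 38% of that stretch, and H4-H3 reaches half of its change at 42% of that stretch. At the transition state, H4-C4 and C3-H3 are about equally far along. As to the sequence, the blind forecast that C3-H3 would change before H4-H3 along the path stays open: the calculation does not settle it. For the shape of the whole path, the forecast that the path would run in one stage holds: the path has a single stage.

The next place to look lies beyond the saddle point, at the same three bonds again: what is left of the two bonds to carbon, and how short is the contact between the two hydrogens?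

50% into the stretch of the path in which the bonds change, the electronic energy at B3LYP-D3(BJ)/def2-SVP in the gas phase stands at 44.3 kcal/mol above the minimum at the reactant end of the path; H4-H3 is 0.90 Å long (bond order 0.64), H4-C4 is 1.66 Å long (0.26), C3-H3 is 1.63 Å long (0.28).

The point at 50% of that stretch is not the path's end: its energy stands 35.6 kcal/mol above the minimum at the product end of the path. The calculation gives a reaction energy of 8.7 kcal/mol in electronic energy between the minima at the two ends of the path at B3LYP-D3(BJ)/def2-SVP in the gas phase.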